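In `C[N:8](C)Cc1ccoc1.C#C[CH2:7][Br:9]>>C#C[CH2:7][N+:8](C)(C)Cc1ccoc1.[Br-:9]`, the bond N8-C7 has to form and the bond C7-Br9 has to break. N8 carries two methyl groups and a methylene link to the furan ring. C7 is the methylene carbon that stands between the alkyne and the bromine. On the right, N8 bears a formal positive charge and Br9 stands alone as bromide. As drawn, from left to right, this step is a Menshutkin reaction (an amine with an alkyl halide).

One saddle point separates these two sides. How high is it, and what is meant by "high"? What happens to that height as the kind of energy changes from one to the next?

The bare electronic energy is the place to begin. Barriers are counted from the separated molecules; the geometries were optimised in that medium too; unless something else is named they are given in electronic energy, in a conductor-like polarizable continuum model of acetonitrile, at ωB97M-V/def2-TZVP//B3LYP-D3(BJ)/ma-def2-SVP (with p functions on hydrogen). For this saddle point the calculation finds a barrier of 10.3 kcal/mol in electronic energy above the separated molecules at ωB97M-V/def2-TZVP//B3LYP-D3(BJ)/ma-def2-SVP (with p functions on hydrogen) in a conductor-like polarizable continuum model of acetonitrile.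

What does the vibrational ground state do to that height? Once zero-point energy is included, the step has a barrier of 11.3 kcal/mol in electronic energy with zero-point energy above the separated molecules at ωB97M-V/def2-TZVP//B3LYP-D3(BJ)/ma-def2-SVP (with p functions on hydrogen) in a conductor-like polarizable continuum model of acetonitrile.

And the enthalpy? The same saddle point now stands at a barrier of 11.4 kcal/mol in enthalpy above the separated molecules at ωB97M-V/def2-TZVP//B3LYP-D3(BJ)/ma-def2-SVP (with p functions on hydrogen) in a conductor-like polarizable continuum model of acetonitrile.

How does the picture look in free energy? Here the step shows a barrier of 22.9 kcal/mol in free energy (harmonic, 1 atm) above the separated molecules at ωB97M-V/def2-TZVP//B3LYP-D3(BJ)/ma-def2-SVP (with p functions on hydrogen) in a conductor-like polarizable continuum model of acetonitrile. Seen as a shift, going from electronic energy to free energy (harmonic, 1 atm) at B3LYP-D3(BJ)/ma-def2-SVP (with p functions on hydrogen) in a conductor-like polarizable continuum model of acetonitrile raises the barrier, counted from the separated molecules, by 12.6 kcal/mol.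

Does the treatment of the soft vibrations matter? The treatment after Grimme places the entropy of each vibration between that of a harmonic oscillator and that of a free rotor, nearer the rotor the softer the vibration, while zero-point energy and enthalpy stay harmonic. With it, the calculation arrives at a barrier of 24.1 kcal/mol in free energy (low modes after Grimme, 1 atm) above the separated molecules at ωB97M-V/def2-TZVP//B3LYP-D3(BJ)/ma-def2-SVP (with p functions on hydrogen) in a conductor-like polarizable continuum model of acetonitrile.

What remains is the standard state. The harmonic treatment then comes out with a barrier of 21.0 kcal/mol in free energy (harmonic, 1 M) above the separated molecules at ωB97M-V/def2-TZVP//B3LYP-D3(BJ)/ma-def2-SVP (with p functions on hydrogen) in a conductor-like polarizable continuum model of acetonitrile. The treatment after Grimme comes out with a barrier of 22.2 kcal/mol in free energy (low modes after Grimme, 1 M) above the separated molecules at ωB97M-V/def2-TZVP//B3LYP-D3(BJ)/ma-def2-SVP (with p functions on hydrogen) in a conductor-like polarizable continuum model of acetonitrile.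

Where does the step lead, once the ammonium ion and bromide have formed?

The path has a reaction energy of -28.9 kcal/mol in electronic energy between the minima at the two ends of the path at B3LYP-D3(BJ)/ma-def2-SVP (with p functions on hydrogen) in a conductor-like polarizable continuum model of acetonitrile.

The path also has a reaction energy of -28.3 kcal/mol in electronic energy between the minima at the two ends of the path at ωB97M-V/def2-TZVP//B3LYP-D3(BJ)/ma-def2-SVP (with p functions on hydrogen) in a conductor-like polarizable continuum model of acetonitrile.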